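`C/[N+:3]([CH2-:4])=[CH:1]\C#N.FC(F)(F)[CH:2]=[CH2:5]`

A cyano group sits on C1 and a trifluoromethyl group on C2 in the reaction as drawn, `C/[N+:3]([CH2-:4])=[CH:1]\C#N.FC(F)(F)[CH:2]=[CH2:5]>>C[N:3]1[CH2:4][C@@H:2](C(F)(F)F)[CH2:5][C@@H:1]1C#N`. As drawn, from left to right, this step is a 1,3-dipolar cycloaddition of an azomethine ylide to an alkene. The ylide `C/[N+:3]([CH2-:4])=[CH:1]\C#N` has three reacting atoms in a row: C1, N3 and C4. N3 stands between the two carbons and carries a methyl group and the formal positive charge; it is joined to C1 by a double bond and to C4 by a single bond. C1 is a methine carbon that bears one hydrogen and the cyano group. C4 is a methylene end with two hydrogens and the formal negative charge. The alkene `FC(F)(F)[CH:2]=[CH2:5]` brings two reacting atoms joined by a double bond. C2 bears one hydrogen and the trifluoromethyl group, and C5 is a methylene end with two hydrogens. Two new bonds join the partners. C1-C5 forms between the carbon with the cyano group and the methylene end of the alkene. C4-C2 forms between the methylene end of the ylide and the carbon with the trifluoromethyl group. C5-C2 drops to a single bond. The product `C[N:3]1[CH2:4][C@@H:2](C(F)(F)F)[CH2:5][C@@H:1]1C#N` contains a new five-membered ring of N3, C4, C2, C5 and C1, and it carries no formal charges. N3 is now a neutral amine nitrogen with three single bonds, to its methyl group, C1 and C4. C1 keeps its cyano group and C2 its trifluoromethyl group, and each of these two carbons is a stereocentre as drawn. Electronic energies in the gas phase, barriers from the complex of the two partners; both levels on geometries from B3LYP-D3(BJ)/def2-SVP. Counted from the separated molecules this step's barrier at B3LYP/def2-SVP is 2.3 kcal/mol: the two first bind to a complex 0.9 kcal/mol below them, and it is from that complex that the climb to the saddle point starts; so the barriers here count from it. Keep basis-set superposition in mind: with a double-zeta basis, partners that sit close use each other's basis functions, so the complex and the saddle point both come out a few kcal/mol too low relative to the separated molecules. -1.6 kcal/mol: by so much this step's barrier moves from B3LYP/def2-SVP, 3.2 kcal/mol, to B3LYP-D3(BJ)/def2-SVP, 1.6 kcal/mol. The class's own record, 308 steps computed alike: a median move of -2.1 kcal/mol, eight of ten from -3.2 kcal/mol to -1.3 kcal/mol: this step lies inside that span. Add the class's median to a barrier at B3LYP/def2-SVP: in eight of ten or more of these steps the sum lay within 1.1 kcal/mol of the barrier at B3LYP-D3(BJ)/def2-SVP; on a next step of the class allow for as much. This step's own sum, 1.1 kcal/mol, misses its barrier at B3LYP-D3(BJ)/def2-SVP by 0.5 kcal/mol: within the allowance; without the median added the miss is 1.6 kcal/mol; this step is one of the 308 steps counted.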